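`C=CC[N+:1](=[CH2:8])[O-:2].CO/[CH:5]=[CH:6]/C`

Let's begin with the bonds that have to be made and broken, C8-C5 and O2-C6 on the making side, in this reaction: `C=CC[N+:1](=[CH2:8])[O-:2].CO/[CH:5]=[CH:6]/C>>C=CC[N:1]1[CH2:8][C@@H:5](OC)[C@H:6](C)[O:2]1`. The step drawn here, read from left to right, is a 1,3-dipolar cycloaddition of a nitrone to an alkene.

Now take the two molecules in turn. On the left stands the nitrone `C=CC[N+:1](=[CH2:8])[O-:2]`. Its nitrogen, N1, carries a formal positive charge. N1 has a double bond to the methylene carbon C8, a single bond to O2, which carries the formal negative charge, and an allyl group. The carbon-carbon double bond of that allyl group has no label, and it stays as drawn in the product. The partner, `C/[CH:6]=[CH:5]/OC`, is an alkene drawn as the E isomer. What sits on its two reacting carbons? C5 bears a methoxy group and one hydrogen, and C6 bears a methyl group and one hydrogen.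

Which atoms meet? Pair the two ends of the nitrone with the two ends of the alkene: the methylene carbon C8 meets C5, and the oxygen O2 meets C6. Two bonds form, C8-C5 and O2-C6. And what has to be broken? No bond breaks outright here. C8-N1 drops to a single bond, and C5-C6 drops to a single bond. At the saddle point the reacting atoms form a ring of five atoms, and the shape there is endo. Endo and exo go by the alkene's methyl group here, and not by its ether group.

What is new in `C=CC[N:1]1[CH2:8][C@@H:5](OC)[C@H:6](C)[O:2]1`? It has a five-membered isoxazolidine ring built from N1, C8, C5, C6 and O2, the formal charges are gone, and C5 and C6 are now ring stereocentres bearing the methoxy and methyl groups.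

The geometries come from B3LYP-D3(BJ)/def2-SVP; the barriers, electronic energies in the gas phase, count from the separated molecules. The barrier of this step: 20.1 kcal/mol at M06-2X/def2-TZVP; 19.2 kcal/mol at ωB97M-V/def2-TZVP; the move, -0.9 kcal/mol. Its class, 299 steps computed alike, has a median of -0.7 kcal/mol for that change, with eight of ten from -1.3 kcal/mol to -0.2 kcal/mol: this step lies inside that span. Add the class's median to a barrier at M06-2X/def2-TZVP: in eight of ten or more of these steps the sum lay within 0.6 kcal/mol of the barrier at ωB97M-V/def2-TZVP; on a next step of the class allow for as much. For this step too the sum came within the allowance: 19.4 kcal/mol, 0.2 kcal/mol from its barrier at ωB97M-V/def2-TZVP.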